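Two bonds are at stake in `C[BH-:3](C)[N+:7](c1ccco1)=[C:1](C)C>>C[B:3](C)[N:7](c1ccco1)[CH:1](C)C`: H3-C1 has to form and B3-H3 has to break. As drawn, from left to right, this step is a hydride shift from boron to carbon in the Lewis adduct of a borane and an imine. The step starts from the Lewis adduct of the borane and the imine, and the B-N bond stays; the saddle point and the path are computed here for that adduct alone, in the gas phase. What do you have on the left? Take the reactant atom by atom. B3 carries two methyl groups, H3 and N7, four partners in all, and you write a formal minus charge on it. N7 carries the formal plus charge; its partners are B3, a furan ring and, through a double bond, C1. The furan ring has five atoms, one of them oxygen, and N7 sits on the ring carbon next to that oxygen. And C1? Beside N7 it bears two methyl groups, and you see no hydrogen on it. Now go across the arrow. H3 passes from B3 to C1, and C1-N7 drops to a single bond. What do you find in the product? B3 has three partners, two methyl groups and N7, and no formal charge. N7 has no formal charge either. C1 now has four partners: the former H3, N7 and the two methyl groups. The zero of every barrier is the reactant at its lowest located minimum; all barriers rest on electronic energies from B3LYP-D3(BJ)/def2-SVP; the structures are the gas-phase ones throughout, and a solvent model is laid on them in single-point calculations. This step's barrier is 20.0 kcal/mol in the gas phase and 22.9 kcal/mol in a conductor-like polarizable continuum model of acetonitrile: the change of medium shifts the barrier by +2.9 kcal/mol. Among the steps counted for the class, 108 in all, a median shift of +2.7 kcal/mol is found, and a span of +1.9 kcal/mol to +3.3 kcal/mol for eight of ten; this step, itself counted, lies within that span. With a further step of the class in view, add 2.7 kcal/mol to the value in the gas phase, and the result estimates that step's barrier in the conductor-like model of acetonitrile; the margin that goes with the estimate is 0.8 kcal/mol (so far does the span reach from its median); the margin is as wide as the shift scatters in the class and says nothing of a model's accuracy. With this step's own numbers the rule reads 20.0 kcal/mol plus 2.7 kcal/mol, or 22.7 kcal/mol; computed in the conductor-like model of acetonitrile, the barrier is 22.9 kcal/mol, and that leaves 0.2 kcal/mol, inside the margin; had nothing been added, 2.9 kcal/mol would lie between the two.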